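`C=[C:4]=[CH:6]C.C[C:7](N)=[O:9]`

Four atoms make up the ring in which the bonds change at the saddle point: C4 and C6 of the allene `C=[C:4]=[CH:6]C`, and C7 and O9 of the amide `C[C:7](N)=[O:9]`. C4 is the central carbon of the cumulated system, and C6 is the end that bears the methyl group. C7 is the carbonyl carbon, which carries a methyl and an amino group, and O9 is its oxygen. In the product `C=[C:4]1[C:7](C)(N)[O:9][CH:6]1C` two new bonds appear: C7-C4 forms and O9-C6 forms. As drawn, C6-C4 drops to a single bond and C7-O9 drops to a single bond. The other double bond of the allene, from C4 to the terminal methylene carbon, is drawn unchanged and ends outside the new heterocycle. The whole step is written `C=[C:4]=[CH:6]C.C[C:7](N)=[O:9]>>C=[C:4]1[C:7](C)(N)[O:9][CH:6]1C`.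

The saddle point and the minima on both sides of it were optimised at B3LYP-D3(BJ)/def2-SVP in the gas phase; every other level discussed below is a single point on those geometries. Two questions are open. How high is the barrier at the level of the geometries? And by how much does the number differ at each of the other levels? A convention has to come ahead of the energies: unless something else is named, an energy here is an electronic energy at B3LYP-D3(BJ)/def2-SVP in the gas phase, and a barrier is counted from the separated molecules.

At the level of the optimisation, the calculation finds a barrier of 56.6 kcal/mol in electronic energy above the separated molecules at B3LYP-D3(BJ)/def2-SVP in the gas phase. The nearest relative by name is the same level without its dispersion correction, for which the single points yield a barrier of 63.2 kcal/mol in electronic energy above the separated molecules at B3LYP/def2-SVP//B3LYP-D3(BJ)/def2-SVP in the gas phase. The part played by the correction has a number of its own: at B3LYP-D3(BJ)/def2-SVP, in electronic energy, the D3(BJ) dispersion term lowers the barrier, counted from the separated molecules, by 6.5 kcal/mol.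

The two remaining levels share a basis set. One of them gives a barrier of 62.7 kcal/mol in electronic energy above the separated molecules at M06-2X/def2-TZVP//B3LYP-D3(BJ)/def2-SVP in the gas phase. As for the difference, set against B3LYP-D3(BJ)/def2-SVP, M06-2X/def2-TZVP//B3LYP-D3(BJ)/def2-SVP raises the barrier, counted from the separated molecules, by 6.1 kcal/mol, both in electronic energy in the gas phase. For the other, the computed value is a barrier of 60.3 kcal/mol in electronic energy above the separated molecules at ωB97M-V/def2-TZVP//B3LYP-D3(BJ)/def2-SVP in the gas phase. What is shown concerns these four levels and this one saddle point, and the comparison closes with the remaining shift: set against B3LYP-D3(BJ)/def2-SVP, ωB97M-V/def2-TZVP//B3LYP-D3(BJ)/def2-SVP raises the barrier, counted from the separated molecules, by 3.6 kcal/mol, both in electronic energy in the gas phase.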